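The azide `Clc1ccc([N:8]=[N+:1]=[N-:7])cc1` carries a para-chlorophenyl ring on N8, with N1 in the middle of the nitrogen chain and N7 at its free end. The alkyne `FC(F)C[C:4]#[CH:5]` has a hydrogen on C5, and on C4 a methylene group that leads to a difluoromethyl group. The step as drawn is `Clc1ccc([N:8]=[N+:1]=[N-:7])cc1.FC(F)C[C:4]#[CH:5]>>FC(F)C[c:4]1[n:8](-c2ccc(Cl)cc2)[n:1][n:7][cH:5]1`. The step drawn here, read from left to right, is a 1,3-dipolar cycloaddition of an azide to an alkyne. Two bonds form, N8-C4 and N7-C5, and a five-membered ring closes. In the product, N1 still stands between N8 and N7. N8 is bonded to C4, so the chlorophenyl ring and the fluorinated side chain sit on neighbouring ring atoms, while C5 keeps its hydrogen next to N7. At the saddle point, the reacting atoms form a ring of five atoms. This saddle point and the minima on both sides were optimised at B3LYP-D3(BJ)/def2-SVP; every other level here is a single point on those same structures. How high does the saddle point stand above azide and alkyne at the level of the geometry? What value does each other level assign to it, and what reaction energy goes with each? Energies are given in electronic energy at B3LYP-D3(BJ)/def2-SVP in the gas phase and a barrier is counted from the separated molecules, unless something else is named. The calculation at the geometry's own level arrives at a 13.7 kcal/mol barrier at B3LYP-D3(BJ)/def2-SVP in the gas phase, in electronic energy, above the separated molecules. For the complete step, the same structures give a reaction energy of -71.6 kcal/mol at B3LYP-D3(BJ)/def2-SVP in the gas phase, in electronic energy, between the separate, relaxed molecules of the two sides. On the saddle point the next level yields a 20.1 kcal/mol barrier at B3LYP/def2-SVP//B3LYP-D3(BJ)/def2-SVP in the gas phase, in electronic energy, above the separated molecules. Set against the geometry's own level, going from B3LYP-D3(BJ)/def2-SVP to B3LYP/def2-SVP//B3LYP-D3(BJ)/def2-SVP, in electronic energy in the gas phase, raises the barrier, counted from the separated molecules, by 6.4 kcal/mol. The two sides of the step then stand apart by a reaction energy of -64.3 kcal/mol at B3LYP/def2-SVP//B3LYP-D3(BJ)/def2-SVP in the gas phase, in electronic energy, between the separate, relaxed molecules of the two sides. The last level's single point on the saddle point comes out as a 17.5 kcal/mol barrier at M06-2X/6-31G(d)//B3LYP-D3(BJ)/def2-SVP in the gas phase, in electronic energy, above the separated molecules. Measured from the geometry's own level, going from B3LYP-D3(BJ)/def2-SVP to M06-2X/6-31G(d)//B3LYP-D3(BJ)/def2-SVP, in electronic energy in the gas phase, raises the barrier, counted from the separated molecules, by 3.8 kcal/mol. The complete step here carries a reaction energy of -76.8 kcal/mol at M06-2X/6-31G(d)//B3LYP-D3(BJ)/def2-SVP in the gas phase, in electronic energy, between the separate, relaxed molecules of the two sides. Outside that comparison, ωB97M-V/def2-TZVP, which benchmarks usually find more accurate, gives this step a barrier of 19.6 kcal/mol and a reaction energy of -71.1 kcal/mol on the same geometries.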